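Notes to self on a blind forecast for one ring fragmentation. What the forecaster could see: the reactant `C=[c:6]1[c:4](=O)[nH:2][nH][c:3]1=C`, the two products `C=[C:6]=[C:4]=O` and `C=[C:3]1N[NH:2]1`, and which bonds change. What it had no sight of: any energy, any length, any bond order of the calculation.

Reading the drawn structures myself. The reactant is a five-membered ring holding two neighbouring nitrogen atoms, a carbonyl carbon C4, and two ring carbons, C3 and C6, that each carry an exocyclic methylene group. N2-C3 forms. C3-C6 breaks, and N2-C4 breaks. That gives a three-membered ring made of C3 and both nitrogens, plus an open chain through C6 and C4 to the oxygen. The reacting atoms N2, C3, C6 and C4 form a ring of four atoms at the transition state.

Now the reasoning behind the guesses. The forecaster reasoned that breaking the link between N2 and the carbonyl carbon would cost the delocalisation of the nitrogen lone pair. It thought that the small ring would be a poor sink for energy, and it thought that the cumulated fragment would be high in energy as well. The forecaster concluded that the reaction should be strongly uphill, and that the transition state should therefore be late. It expected the new bond from N2 to C3 to be close to a normal single bond yet still stretched, and it expected the bond from N2 to C4 to be clearly elongated. For the barrier the forecaster assumed only a limited extra cost above the reaction energy, which it thought would come from bringing N2 over C3.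

Then the calculation, geometry to begin with. The saddle point shows lengths of 1.48 Å for N2-C3 and 2.04 Å for C3-C6 and 1.61 Å for N2-C4 at the transition state. A word on definitions: charges are IAO charges and bond orders are Wiberg bond orders in the IAO basis, at B3LYP-D3(BJ)/def2-SVP on the data set's geometries. On how far each bond has come: N2-C3 stands at 79% of its change in bond order at the transition state, and C3-C6 stands at 61% of its change in bond order. For the third bond, N2-C4 stands at 40% of its change in bond order. The calculation also gives a bond order of 1.21 for C4-C6. Across the set, the three forming and breaking bonds have made 60% of their change in bond order on average.

The energies need their convention: what follows is electronic energy at B3LYP-D3/TZVP in the gas phase wherever nothing else is named, with each barrier counted from the reactant as the data set optimised it on its own. The energies are the RGD1 data set's own, at B3LYP-D3/TZVP; the set assigned the saddle point to this reaction with a trained classifier and reports no path followed from it at a DFT level; bond orders and charges are ours, at B3LYP-D3(BJ)/def2-SVP on the data set's geometries. The calculation gives a 127.0 kcal/mol barrier in electronic energy at B3LYP-D3/TZVP in the gas phase (above the reactant as the data set optimised it on its own). For the two sides it gives a reaction energy of 86.7 kcal/mol in electronic energy at B3LYP-D3/TZVP in the gas phase (between the molecules of the two sides, each as the data set optimised it on its own). For the way back it gives a reverse barrier of 40.3 kcal/mol in electronic energy at B3LYP-D3/TZVP in the gas phase (above the separate products, each as the data set optimised it on its own).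

Verdicts, item by item. On the look of the saddle point: the blind forecast that the transition state would be late holds: the saddle point is late. On the forming bond: the blind forecast of 1.85 Å for N2-C3 at the transition state came out 0.37 Å too long. On the bond to the carbonyl carbon: the forecast of 1.95 Å for N2-C4 came out 0.34 Å too long. On the height: the blind forecast of 68.0 kcal/mol for the barrier in electronic energy at B3LYP-D3/TZVP in the gas phase (above the reactant as the data set optimised it on its own) came out 59.0 kcal/mol too low.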